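I start from the drawing, `C/[CH:2]=[CH:6]/[CH:8]=[CH2:1].c1coc([CH:4]=[O:9])n1>>C[C@@H:2]1[CH:6]=[CH:8][CH2:1][C@@H:4](c2ncco2)[O:9]1`. C2 carries the methyl group. C1 is a bare methylene end. C6 and C8 lie between them and carry only hydrogen. C4 is the aldehyde carbon, and it carries the five-membered ring with its oxygen and nitrogen. O9 is the aldehyde oxygen.

Now the bonds. Two bonds form: C1-C4 and C2-O9. C6-C2, C1-C8 and C4-O9 each drop to a single bond. C8-C6 rises to a double bond. The product is a six-membered ring containing O9. The step drawn here, read from left to right, is a hetero-Diels-Alder reaction of a diene with a heterodienophile.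

The geometries come from one level. The saddle point and the minima on both sides were optimised at B3LYP-D3(BJ)/def2-SVP, in gas phase. At that saddle point the reacting atoms form a ring of six atoms, and the shape is exo. Every other level is a single point on those geometries. So I have three questions. How high is the barrier at the geometry's own level? What does each other level give? How far does each one stand from the geometry's own level?

Unless something else is named, barriers are counted from the separated molecules and given in electronic energy, in the gas phase, at B3LYP-D3(BJ)/def2-SVP. I begin at home, where the calculation finds a 16.2 kcal/mol barrier at B3LYP-D3(BJ)/def2-SVP in the gas phase, in electronic energy, above the separated molecules. Now I change the level and keep the structures. The first single point brings a 24.4 kcal/mol barrier at B3LYP/6-31G(d)//B3LYP-D3(BJ)/def2-SVP in the gas phase, in electronic energy, above the separated molecules. The next one brings a 14.3 kcal/mol barrier at PBE0-D3(BJ)/def2-SVP//B3LYP-D3(BJ)/def2-SVP in the gas phase, in electronic energy, above the separated molecules. Two levels remain, one name on two basis sets. Here I get a 21.9 kcal/mol barrier at ωB97X-D/6-311+G(d,p)//B3LYP-D3(BJ)/def2-SVP in the gas phase, in electronic energy, above the separated molecules. Its partner gives a 23.4 kcal/mol barrier at ωB97X-D/def2-TZVP//B3LYP-D3(BJ)/def2-SVP in the gas phase, in electronic energy, above the separated molecules.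

What about the two ends of the step? At the geometry's own level, I note a -26.3 kcal/mol reaction energy at B3LYP-D3(BJ)/def2-SVP in the gas phase, in electronic energy, between the separate, relaxed molecules of the two sides. The first single point has a -18.3 kcal/mol reaction energy at B3LYP/6-31G(d)//B3LYP-D3(BJ)/def2-SVP in the gas phase, in electronic energy, between the separate, relaxed molecules of the two sides. The next has a -35.0 kcal/mol reaction energy at PBE0-D3(BJ)/def2-SVP//B3LYP-D3(BJ)/def2-SVP in the gas phase, in electronic energy, between the separate, relaxed molecules of the two sides. The pair then brings a -27.6 kcal/mol reaction energy at ωB97X-D/6-311+G(d,p)//B3LYP-D3(BJ)/def2-SVP in the gas phase, in electronic energy, between the separate, relaxed molecules of the two sides. Its partner brings a -26.3 kcal/mol reaction energy at ωB97X-D/def2-TZVP//B3LYP-D3(BJ)/def2-SVP in the gas phase, in electronic energy, between the separate, relaxed molecules of the two sides.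

Back to the barrier, and to the last question. I keep the same order of levels. Taking the first single point, in electronic energy in the gas phase, the change from B3LYP-D3(BJ)/def2-SVP to B3LYP/6-31G(d)//B3LYP-D3(BJ)/def2-SVP raises the barrier, counted from the separated molecules, by 8.2 kcal/mol. For the next one, in electronic energy in the gas phase, the change from B3LYP-D3(BJ)/def2-SVP to PBE0-D3(BJ)/def2-SVP//B3LYP-D3(BJ)/def2-SVP lowers the barrier, counted from the separated molecules, by 1.9 kcal/mol. Then comes the pair, and for its opening member, in electronic energy in the gas phase, the change from B3LYP-D3(BJ)/def2-SVP to ωB97X-D/6-311+G(d,p)//B3LYP-D3(BJ)/def2-SVP raises the barrier, counted from the separated molecules, by 5.7 kcal/mol. For its partner, in electronic energy in the gas phase, the change from B3LYP-D3(BJ)/def2-SVP to ωB97X-D/def2-TZVP//B3LYP-D3(BJ)/def2-SVP raises the barrier, counted from the separated molecules, by 7.2 kcal/mol.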